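Question: in the step `c1cncc([C:7](COC/[CH:2]=[CH:6]/[CH:5]=[CH2:3])=[CH2:4])c1>>c1cncc([C@:7]23COC[C@H:2]2[CH:6]=[CH:5][CH2:3][CH2:4]3)c1`, which bonds have to be made and broken, what is the molecule on each side, and what stands at the reacting atoms?

C3-C4 and C2-C7 are the two bonds that have to be made; what is given up is double-bond character, as C3-C5, C6-C2 and C4-C7 each drop to a single bond and C5-C6 rises to a double bond. As drawn, from left to right, this step is an intramolecular Diels-Alder reaction.

The reactant is an open chain with one ring, a pyridine. Its diene runs through C2, C6, C5 and C3, and is drawn trans about C6-C2. Its other carbon-carbon double bond is C4-C7. A tether of three atoms, a methylene group, an ether oxygen and a second methylene group, links C2 to C7.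

The product has three rings. The new all-carbon ring has six members, C2, C6, C5, C3, C4 and C7, and its one double bond is C5-C6. The tether and C2 and C7 make up a five-membered ring with the oxygen in it, and this ring shares C2-C7 with the six-membered ring.

C3 and C4 are terminal methylene carbons in the reactant and ring methylene groups in the product. C2 bears one hydrogen and the tether. C7 bears the tether and the pyridine ring, joined through the ring carbon meta to the nitrogen, and it has no hydrogen. C2 and C7 are both drawn as stereocentres in the product.

The energies are electronic, in the gas phase; both levels are run on one set of geometries, from B3LYP-D3(BJ)/def2-SVP; reaction energies are differences between the reactant and the product, each at its lowest located minimum. For this step the calculation gives a reaction energy of -33.3 kcal/mol at B3LYP-D3(BJ)/def2-SVP and of -27.4 kcal/mol at B3LYP-D3(BJ)/def2-TZVP: the reaction energy shifts by +5.9 kcal/mol. Over 360 counted steps of this class, the median shift is +6.1 kcal/mol and eight of ten fall between +5.0 kcal/mol and +7.9 kcal/mol; among those counted, this step lies inside that span. For a further step in this class, the estimate of the reaction energy at B3LYP-D3(BJ)/def2-TZVP is the value at B3LYP-D3(BJ)/def2-SVP plus 6.1 kcal/mol; 1.8 kcal/mol is the margin, as far as that span reaches from the median; what the margin covers is the shift's spread among the counted steps, not the error of either level. This step by the rule: -33.3 kcal/mol plus 6.1 kcal/mol comes to -27.2 kcal/mol; the value computed at B3LYP-D3(BJ)/def2-TZVP is -27.4 kcal/mol, 0.2 kcal/mol away, inside the margin. With the geometries unchanged, a better level, ωB97M-V/def2-TZVP, gives this step a reaction energy of -37.5 kcal/mol.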